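Question: which bonds change between the labelled atoms when this aryl dioxazolone gives an isocyanate and carbon dioxide, and how high is the barrier of the step?

The groups on the reacting atoms can be read off the reaction as drawn: `O=C(c1ccc[c:9](-[c:2]2[n:3][o:5][c:1](=O)[o:6]2)c1)C(F)(F)F>>O=C(c1ccc[c:9]([N:3]=[C:2]=[O:6])c1)C(F)(F)F.O=[C:1]=[O:5]`. As drawn, from left to right, this step is a loss of carbon dioxide from a dioxazolone to an isocyanate (the Lossen type).

The reactant is a benzene ring with two substituents, and one ring carbon stands between the two carbons that bear them. One substituent is a trifluoroacetyl group, a ketone carbonyl with a trifluoromethyl group on it. The other is the five-membered dioxazolone ring, joined to the benzene ring through C9 and C2. Going round this ring from C2, the atoms are N3, O5, C1 and O6, and O6 closes back onto C2. C2 bears the aryl carbon C9, the nitrogen N3 and the oxygen O6. C1 bears O5, O6 and a carbonyl oxygen outside the ring. N3 has just its two ring neighbours, C2 and O5. The trifluoroacetyl group stands on a benzene carbon that is no reacting atom, and it is the same on both sides of the arrow.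

Three bonds break: C9-C2 breaks, N3-O5 breaks and C1-O6 breaks, so the five-membered ring opens. One bond forms: C9-N3 is the new bond. Two bonds change order: C2-O6 rises to a double bond, and O5-C1 rises to a double bond. N3 now bears the aryl carbon C9, and C2 now bears O6 as its double-bonded oxygen, which gives the isocyanate `O=C=Nc1cccc(C(=O)C(F)(F)F)c1`. C1 now bears O5 and its carbonyl oxygen and nothing else, which gives `O=C=O`.

Both barriers count from the reactant at its lowest located minimum, at B3LYP-D3(BJ)/def2-SVP in the gas phase, with geometries and harmonic frequencies of that level; in this class one molecule passes through the saddle point. The energy that vibrations keep at absolute zero, the zero-point energy, differs between starting point and saddle point: that difference is added. The barrier goes from 42.5 kcal/mol in electronic energy to 39.2 kcal/mol with zero-point energy: by -3.3 kcal/mol. 233 reactions counted for the class: a median correction of -3.2 kcal/mol, four in five between -3.3 kcal/mol and -3.0 kcal/mol. What to try on a further reaction of the class: take off 3.2 kcal/mol, allow a margin of 0.2 kcal/mol; at least four cases in five stayed inside that. What the median correction gives here, 39.3 kcal/mol, misses the computed 39.2 kcal/mol by 0.1 kcal/mol: inside the margin.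

How often such an estimate holds was counted on some computed cases of the class; for further cases it may hold less often.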